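`[CH:1]#[CH:8].c1cncc([S:4][OH:9])c1>>c1cncc([S@:4]([CH:8]=[CH2:1])=[O:9])c1`

`[CH:1]#[CH:8].CC(C)[S:4][OH:9]>>CC(C)[S@@:4]([CH:8]=[CH2:1])=[O:9]`

The pair shown is made of two reactions of a single class: each time, from left to right as drawn, a syn addition of a sulfenic acid to an alkyne over five centres, giving the vinyl sulfoxide.

In the 3-pyridyl member and the isopropyl member alike, the left-hand side holds acetylene, with carbons C1 and C8 joined by a triple bond, and a sulfenic acid, in which sulfur S4 carries oxygen O9 and O9 carries hydrogen H9. The right-hand side of each is one molecule, a vinyl sulfoxide. Its sulfur S4 carries a vinyl group through C8, and its oxygen O9 bears no hydrogen. Two bonds are new on the right-hand side in both members: C8-S4, joining an alkyne carbon to sulfur, and C1-H9, which places the acid's hydrogen on the other alkyne carbon. One bond is gone, O9-H9. C1-C8 is a triple bond on the left-hand side and a double bond on the right-hand side, and the sulfur-oxygen bond is drawn single on the left and double on the right. The one group that is changed is the group on S4: the 3-pyridyl group, a pyridine ring bound through a ring carbon, in the 3-pyridyl member, and the isopropyl group, bound through its central carbon, in the isopropyl member. On both sides of each reaction, that group sits directly on S4, an atom whose bonds change.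

Either member's reaction energy is a difference between the separate, relaxed molecules of the two sides: right-hand side less left-hand side; the structures of reactants and products were optimised once, at B3LYP-D3(BJ)/def2-SVP, and their harmonic frequencies come from that level too; only the kind of energy changes; level and medium stay B3LYP-D3(BJ)/def2-SVP and the gas phase; lower means more negative or less positive, and a lower member is named only where the two differ by more than 1.0 kcal/mol; in the zero-point-corrected energy each molecule's electronic energy is raised by the zero-point energy of its harmonic vibrations.

In electronic energy, -25.9 kcal/mol is computed as the reaction energy of the 3-pyridyl member, -29.1 kcal/mol as that of the isopropyl member: a difference of 3.2 kcal/mol, and the isopropyl member lies lower.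

For the reaction energy in the zero-point-corrected energy the calculation returns -22.9 kcal/mol for the 3-pyridyl member and -26.1 kcal/mol for the isopropyl member; the isopropyl member's reaction energy is the lower of the two, by 3.2 kcal/mol.

The isopropyl member's reaction energy less the 3-pyridyl member's equals the energy of an exchange on paper, in which the isopropyl member's reaction runs forwards and the 3-pyridyl member's backwards.

As the kind of energy changes, the 3-pyridyl member's reaction energy shifts by +3.0 kcal/mol, the isopropyl member's by +3.0 kcal/mol; the difference is -3.2 kcal/mol both times: unchanged to the tenth.

Within the class (279 counted pairs from 200 reactions), a reaction energy shifts by 2.9 kcal/mol in the median, a difference by 0.1 kcal/mol (sizes only); eight in ten differences change by 0.2 kcal/mol at most; of 191 pairs with a lower member in electronic energy, that member is still the lower in the zero-point-corrected energy in 188, the other one in none, and the call is too close in 3; the pairs counted for the class include this pair.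

Looking ahead to the next pair of this class, carry the difference in electronic energy over unchanged; eight times out of ten the difference in the zero-point-corrected energy lies within 0.2 kcal/mol of that; the ranking is kept in 188 of 191 ranked pairs; single reaction energies are shifted at least twice as much, 2.9 kcal/mol against 0.1 kcal/mol in the median; the 0.2 kcal/mol reflects how the differences scatter, not how accurate the harmonic treatment is.

The rule holds exactly here: the difference is the same to the tenth at both settings; and the isopropyl member keeps the lower reaction energy from electronic energy to the zero-point-corrected energy.

How often such an estimate holds was counted on some computed cases of the class; for further cases it may hold less often.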